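Let us start with what the forecaster has in front of it: the drawn structures, the bonds that change, the level and the medium. It has no energy, no length and no charge from the calculation. We write the step on the board as `C/[N:4]=[CH:3]/[C:7](C(F)(F)F)=[CH:5]\[O:8][SiH:6](C)C>>C[N:4](/[CH:3]=[C:7](/C(F)(F)F)[CH:5]=[O:8])[SiH:6](C)C`. As drawn, from left to right, this step is a 1,5-shift of a silyl group from oxygen to nitrogen.

Let us read the left side slowly. Si6 is bonded to O8, to one hydrogen and to two methyl groups. O8 is bonded to C5, C5 and C7 share a double bond, C7 also carries the trifluoromethyl group, and C3 and N4 share a double bond at the other end of the chain. N4 bears a methyl group. On the right side Si6 is bonded to N4, and the chain has changed its pattern. N4-Si6 forms and O8-Si6 breaks. C3-C7 rises to a double bond, and so does C5-O8. N4-C3 drops to a single bond, and so does C7-C5.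

Now the forecaster's line of thought. The forecaster pictured silicon passing through a pentacoordinate arrangement, with the departing oxygen and the arriving nitrogen in the two apical positions. The forecaster reasoned that the silicon-oxygen bond lost would be stronger than the silicon-nitrogen bond gained, so the step should be somewhat uphill. The forecaster inferred its barrier from that balance and from the cyclic path through silicon. For the geometry, the forecaster reasoned that both apical bonds would be stretched beyond their normal lengths. It expected N4-Si6 and O8-Si6 to reach a nearly symmetric arrangement. That arrangement should make the transition state central.

Now we turn to the calculation, and the first question is how high the climb is. We need to fix our terms for that. Unless something else is named, an energy here is an electronic energy with zero-point energy at ωB97X-D/def2-TZVP on geometries from B3LYP-D3(BJ)/def2-SVP in the gas phase, and a barrier is counted from the reactant at its lowest located minimum. What does the surrounding medium do to the climb? Going from the gas phase to the SMD (solvation model based on density) continuum model of toluene at B3LYP-D3(BJ)/def2-SVP, in electronic energy, moves the barrier, counted from the reactant at its lowest located minimum, by 0.7 kcal/mol, which counts as about the same. Going from the gas phase to the SMD (solvation model based on density) continuum model of acetonitrile at B3LYP-D3(BJ)/def2-SVP, in electronic energy, lowers the barrier, counted from the reactant at its lowest located minimum, by 1.8 kcal/mol. Now for the height itself, at five levels of theory. The barrier in electronic energy with zero-point energy above the reactant at its lowest located minimum in the gas phase, always with the saddle point and the minima on both sides as optimised at B3LYP-D3(BJ)/def2-SVP, comes to 4.3 kcal/mol at B3LYP-D3(BJ)/def2-SVP, 5.0 kcal/mol at B3LYP/6-31G(d), 5.1 kcal/mol at B3LYP-D3(BJ)/def2-TZVP, 3.9 kcal/mol at M06-2X/6-31G(d) and 5.0 kcal/mol at ωB97X-D/def2-TZVP. The blind forecast of 26.0 kcal/mol for the barrier in electronic energy with zero-point energy above the reactant at its lowest located minimum at ωB97X-D/def2-TZVP//B3LYP-D3(BJ)/def2-SVP in the gas phase came out 21.0 kcal/mol too high. For the step as a whole, the two ends are separated by a reaction energy of 0.6 kcal/mol in electronic energy with zero-point energy between the separate, relaxed molecules of the two sides at ωB97X-D/def2-TZVP//B3LYP-D3(BJ)/def2-SVP in the gas phase.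

Next we go to the saddle point, where the optimised structure has a single imaginary frequency of 115i cm-1. On the nitrogen side the path has N4-Si6 measuring 1.85 Å at the product end of the path and N4-Si6 measuring 2.07 Å at the transition state. The forecast of 2.05 Å for N4-Si6 came out 0.02 Å too short, which counts as a hit. The oxygen side has O8-Si6 measuring 1.73 Å at the reactant end of the path and O8-Si6 measuring 1.87 Å at the transition state. The forecast of 1.95 Å for O8-Si6 came out 0.08 Å too long, which counts as a hit.

Lengths are one view of the saddle point, and electrons are another. The bond orders are of Wiberg's kind, in the IAO basis and the charges are IAO charges, at B3LYP-D3(BJ)/def2-SVP. We can put each atom's charge on the board in pairs. Silicon gives Si6 with a charge of 1.14 e at the reactant end of the path beside Si6 with a charge of 1.08 e at the transition state. Oxygen gives O8 with a charge of -0.51 e at the reactant end of the path beside O8 with a charge of -0.47 e at the transition state. Nitrogen gives N4 with a charge of -0.27 e at the reactant end of the path beside N4 with a charge of -0.26 e at the transition state.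

How far has each bond come? The two bonds to silicon have an N4-Si6 bond order of 0.47 and an O8-Si6 bond order of 0.49. Along the chain we read a C3-C7 bond order of 1.22 and a C5-O8 bond order of 1.37, then an N4-C3 bond order of 1.65 and a C7-C5 bond order of 1.44. Let us put the progress of the two bonds to silicon in percent. N4-Si6 has made 60% of its change in bond order, and O8-Si6 has made 35% of its change in bond order. N4-Si6 is further along than O8-Si6 at the transition state, with a synchronicity of 0.74 at the transition state. The motion across the saddle point tells its part as well. N4-Si6 makes up 64% of the stretching of the two forming and breaking bonds in the imaginary mode, and O8-Si6 makes up 36% of the stretching of the two forming and breaking bonds in the imaginary mode. The two forming and breaking bonds have made 47% of their change in bond order on average at the transition state. The blind forecast that the transition state would be central holds: the transition state is central.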